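`N#C[C:1]1(C#N)[CH:2]=[CH:3][CH:9]=[CH:8][CH2:10][S:6]1(=O)=O`

Two cyano groups sit on C1, and C1 is bonded to S6. S6 carries two oxygens, and on its other side stands C10, a methylene end. Between C1 and C10 run C2, C3, C9 and C8, with double bonds at C2-C3 and C9-C8, and that closes a seven-membered ring. Now the step as drawn: `N#C[C:1]1(C#N)[CH:2]=[CH:3][CH:9]=[CH:8][CH2:10][S:6]1(=O)=O>>N#C[C:1](C#N)=[CH:2]/[CH:3]=[CH:9]\[CH:8]=[CH2:10].O=[S:6]=O`.

I read it bond by bond. C1-S6 breaks and C10-S6 breaks, and S6 leaves with its two oxygens as a free molecule, `O=S=O`. C1-C2 rises to a double bond, C3-C9 rises to a double bond, and C8-C10 rises to a double bond. C2-C3 drops to a single bond, and C9-C8 drops to a single bond. The chain that stays behind is `C=C/C=C\C=C(C#N)C#N`. As drawn, from left to right, this step is a cheletropic loss of sulfur dioxide from a 2,7-dihydrothiepine 1,1-dioxide to a hexa-1,3,5-triene whose middle double bond is cis along the chain.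

I settle the geometry next. The saddle point and the minima on both sides were optimised at B3LYP-D3(BJ)/def2-SVP. Every other level I take is a single point on those geometries. What stays open I put as questions. How high is the barrier at each level? What does the reaction energy come to at each? How far does each level stand from the geometry's own?

I need a convention now: barriers are counted from the reactant at its lowest located minimum; unless something else is named they are given in electronic energy, in the gas phase, at B3LYP-D3(BJ)/def2-SVP. I begin at the geometry's own level. The calculation yields a barrier in electronic energy above the reactant at its lowest located minimum at B3LYP-D3(BJ)/def2-SVP in the gas phase that comes to 8.9 kcal/mol. For the two sides I have a -9.3 kcal/mol reaction energy in electronic energy between the separate, relaxed molecules of the two sides at B3LYP-D3(BJ)/def2-SVP in the gas phase.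

I turn to the basis sets, one at a time. First comes B3LYP-D3(BJ)/6-31G(d). Here the step has a barrier in electronic energy above the reactant at its lowest located minimum at B3LYP-D3(BJ)/6-31G(d)//B3LYP-D3(BJ)/def2-SVP in the gas phase that comes to 10.0 kcal/mol. The two sides come out with a -8.3 kcal/mol reaction energy in electronic energy between the separate, relaxed molecules of the two sides at B3LYP-D3(BJ)/6-31G(d)//B3LYP-D3(BJ)/def2-SVP in the gas phase. Going from B3LYP-D3(BJ)/def2-SVP to B3LYP-D3(BJ)/6-31G(d)//B3LYP-D3(BJ)/def2-SVP, in electronic energy in the gas phase, raises the barrier, counted from the reactant at its lowest located minimum, by 1.1 kcal/mol.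

The next basis set gives B3LYP-D3(BJ)/def2-TZVP. The saddle point now carries a barrier in electronic energy above the reactant at its lowest located minimum at B3LYP-D3(BJ)/def2-TZVP//B3LYP-D3(BJ)/def2-SVP in the gas phase that comes to 11.7 kcal/mol. Between the two sides I find a -8.4 kcal/mol reaction energy in electronic energy between the separate, relaxed molecules of the two sides at B3LYP-D3(BJ)/def2-TZVP//B3LYP-D3(BJ)/def2-SVP in the gas phase. Going from B3LYP-D3(BJ)/def2-SVP to B3LYP-D3(BJ)/def2-TZVP//B3LYP-D3(BJ)/def2-SVP, in electronic energy in the gas phase, raises the barrier, counted from the reactant at its lowest located minimum, by 2.8 kcal/mol.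

I keep that basis set and switch the functional, which makes M06-2X/def2-TZVP. The step now has a barrier in electronic energy above the reactant at its lowest located minimum at M06-2X/def2-TZVP//B3LYP-D3(BJ)/def2-SVP in the gas phase that comes to 20.8 kcal/mol. The two sides stand at a -3.1 kcal/mol reaction energy in electronic energy between the separate, relaxed molecules of the two sides at M06-2X/def2-TZVP//B3LYP-D3(BJ)/def2-SVP in the gas phase. Going from B3LYP-D3(BJ)/def2-SVP to M06-2X/def2-TZVP//B3LYP-D3(BJ)/def2-SVP, in electronic energy in the gas phase, raises the barrier, counted from the reactant at its lowest located minimum, by 11.9 kcal/mol.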